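`[H]/N=C(\C#N)[C@@H:9]1[C-:5](C)[N@@H+:2]1C`

One bond has to break: N2-C9 is lost, and no new bond is made. In the reactant `[H]/N=C(\C#N)[C@@H:9]1[C-:5](C)[N@@H+:2]1C` the atoms N2, C5 and C9 are joined in a three-membered ring; N2 carries a methyl group, a hydrogen and a formal positive charge, C5 carries a methyl group and a formal negative charge, and C9 bears the carbon of the imine, which in turn holds the cyano group. In the product `[H]/N=C(C#N)/[CH:9]=[C:5](\C)[NH:2]C` the ring is open: C5-C9 rises to a double bond, N2 remains attached to C5 as a neutral methylamino group, and both formal charges are gone. At the saddle point the reacting atoms form a ring of three atoms. The saddle point and the minima on both sides were optimised at B3LYP-D3(BJ)/def2-SVP in the gas phase; every other level is a single point on those geometries. How high is the barrier to opening the ring, and how does the number differ from level to level? By way of convention, energies are given in electronic energy at B3LYP-D3(BJ)/def2-SVP in the gas phase, unless something else is named, and a barrier is counted from the minimum at the reactant end of the path. For the geometry's own level the calculation gives a 10.2 kcal/mol barrier in electronic energy above the minimum at the reactant end of the path at B3LYP-D3(BJ)/def2-SVP in the gas phase. With the dispersion term left out, the single points yield a 9.6 kcal/mol barrier in electronic energy above the minimum at the reactant end of the path at B3LYP/def2-SVP//B3LYP-D3(BJ)/def2-SVP in the gas phase. The next level in the series returns a 16.1 kcal/mol barrier in electronic energy above the minimum at the reactant end of the path at M06-2X/def2-TZVP//B3LYP-D3(BJ)/def2-SVP in the gas phase. The remaining level assigns the ring opening a 15.4 kcal/mol barrier in electronic energy above the minimum at the reactant end of the path at ωB97M-V/def2-TZVP//B3LYP-D3(BJ)/def2-SVP in the gas phase.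

What does the opening release between the two minima? The optimised structures are separated by a -74.5 kcal/mol reaction energy in electronic energy between the minima at the two ends of the path at B3LYP-D3(BJ)/def2-SVP in the gas phase. The single points come to a -74.5 kcal/mol reaction energy in electronic energy between the minima at the two ends of the path at B3LYP/def2-SVP//B3LYP-D3(BJ)/def2-SVP in the gas phase, then a -70.2 kcal/mol reaction energy in electronic energy between the minima at the two ends of the path at M06-2X/def2-TZVP//B3LYP-D3(BJ)/def2-SVP in the gas phase, and finally a -70.0 kcal/mol reaction energy in electronic energy between the minima at the two ends of the path at ωB97M-V/def2-TZVP//B3LYP-D3(BJ)/def2-SVP in the gas phase.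

The shifts of the barrier are counted against the geometry's own level, in the same order of levels. As for the dispersion correction, at B3LYP-D3(BJ)/def2-SVP, in electronic energy, the D3(BJ) dispersion term moves the barrier, counted from the minimum at the reactant end of the path, by 0.6 kcal/mol, which counts as about the same. Going from B3LYP-D3(BJ)/def2-SVP to M06-2X/def2-TZVP//B3LYP-D3(BJ)/def2-SVP, in electronic energy in the gas phase, raises the barrier, counted from the minimum at the reactant end of the path, by 6.0 kcal/mol. Going from B3LYP-D3(BJ)/def2-SVP to ωB97M-V/def2-TZVP//B3LYP-D3(BJ)/def2-SVP, in electronic energy in the gas phase, raises the barrier, counted from the minimum at the reactant end of the path, by 5.3 kcal/mol.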